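How far along its path does the saddle point lie when this ketone loses carbon monoxide, and does the step go with the others of its class?

Let us start with the drawing and with what sits at the reacting atoms: `CCC[C:5]1=[C:6](C(F)(F)F)[CH2:1][C:7](=[O:2])[CH2:3]1>>CCC[C:5]([C:6](C(F)(F)F)=[CH2:1])=[CH2:3].[C-:7]#[O+:2]`. The step drawn here, read from left to right, is a cheletropic loss of carbon monoxide from a cyclic ketone to a diene.

The reactant is a ketone with a ring of five carbon atoms, and that ring also contains one carbon-carbon double bond. The double bond joins C5 and C6, and each of these two atoms carries a group: C5 bears a propyl chain, C6 a trifluoromethyl group. The two ring atoms beside them, C1 and C3, are plain methylene groups, each with two hydrogens and no substituent. C1 is bonded to C6, C3 is bonded to C5, and both are bonded to the carbonyl carbon C7, which bears O2. So the carbonyl group has a methylene group on each side, and the propyl chain and the trifluoromethyl group each sit on the atom next to one of those methylene groups.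

Now the bonds. Two bonds break, C1-C7 and C3-C7, and both of them end at the same carbon, C7. No new bond forms between atoms that were separate in the reactant. The ring opens at C7, and that carbon leaves with its oxygen as carbon monoxide, a molecule of two atoms. C7-O2 is drawn as a double bond in the ketone and as a triple bond in carbon monoxide, where formal charges stand on C7 and O2. What stays behind is the open chain of C1, C6, C5 and C3. In that chain C1-C6 rises to a double bond, C5-C3 rises to a double bond, and C6-C5 drops to a single bond. The product is thus a diene in which C1 and C3 are methylene ends. C6 still bears the trifluoromethyl group and C5 still bears the propyl chain, and every bond inside those two groups is the same on both sides of the reaction.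

At B3LYP-D3(BJ)/def2-SVP in the gas phase: electronic energies, counted from the minimum at the reactant end of the path; a bond's progress is the share made of its change in Wiberg bond order between the path's two ends. The barrier comes to 54.7 kcal/mol, the reaction energy to +30.3 kcal/mol. The saddle point has C1-C7 at 2.10 Å (bond order 0.42) and C3-C7 at 2.16 Å (bond order 0.38). The 333 steps of its class, computed alike, have a median of 58% for how far the two breaking bonds have come at the saddle point, and eight of ten lie between 56% and 60%; here it is 59% on the mean: this step lies at the upper edge of that span, within a point of its end. Up to a reaction energy of +28.4 kcal/mol, their median, these steps make up the less uphill half, with saddle points at a median of 57%; the other half at 58%: within a point of each other: in this class the two halves do not part; this step is of the more uphill half. Its class beside two others computed alike, in the order of their median reaction energies; each gives that median and the median of how far the bonds have come at the saddle points: 273 steps of the kind a 1,3-dipolar cycloaddition of a nitrile imine to an alkene: -56.0 kcal/mol, 23%; 251 steps of the kind a [2+2] cycloaddition of two ketenes to a 4-alkylidene beta-lactone (the diketene type): -30.8 kcal/mol, 33%; this step's own class, 333 steps: +28.4 kcal/mol, 58%. In this step's class the bonds have come within 2 points of the class's median in eight of ten or more of the steps: so much to allow for on a next step of the class. This step's reaction energy is better taken from ωB97M-V/def2-TZVP, which on the same geometries gives +25.5 kcal/mol. At ωB97M-V/def2-TZVP the median reaction energy for this step's class would be about +24 kcal/mol in place of +28.4 kcal/mol.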